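`N#C[c:6]1[cH:5][cH:3]o[cH:8]1.c1csc([CH:7]=[O:4])c1`

Two bonds have to be made in this step: C3-C7 forms and C8-O4 forms, and no bond of the drawn structures is broken outright. The partners are the furan `N#C[c:6]1[cH:5][cH:3]o[cH:8]1`, which carries a cyano group on C6, and the aldehyde `[O:4]=[CH:7]c1cccs1`, whose carbonyl carbon C7 sits on a thiophene ring. With labels the reaction is `N#C[c:6]1[cH:5][cH:3]o[cH:8]1.c1csc([CH:7]=[O:4])c1>>N#C[C:6]1=[CH:5][C@H:3]2O[C@@H:8]1[O:4][C@@H:7]2c1cccs1`. In the furan, C3 and C8 are the two carbons next to the ring oxygen. Within the drawn structures C7-O4 drops to a single bond, and in the product `N#C[C:6]1=[CH:5][C@H:3]2O[C@@H:8]1[O:4][C@@H:7]2c1cccs1` the double bond lies at C5-C6. The reacting atoms C3, C5, C6, C8, O4 and C7 form a ring of six atoms at the saddle point, and the approach is exo.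

The saddle point and the minima on both sides were optimised at B3LYP-D3(BJ)/def2-SVP; every other level discussed below is a single point on those geometries. Two questions are open. How high is the barrier at each of these levels? How does each one stand against the geometry's own level?

As a convention for the following paragraphs, unless something else is named, an energy here is an electronic energy at B3LYP-D3(BJ)/def2-SVP in the gas phase, and a barrier is counted from the separated molecules.

For the barriers, with the saddle point and the minima on both sides kept as optimised at B3LYP-D3(BJ)/def2-SVP, the barrier in electronic energy above the separated molecules in the gas phase comes to 28.3 kcal/mol at B3LYP-D3(BJ)/def2-SVP, 34.4 kcal/mol at B3LYP/6-31G(d), 26.6 kcal/mol at M06-2X/6-31G(d) and 29.6 kcal/mol at ωB97M-V/def2-TZVP.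

The reaction energies are taken in the same order of levels. The geometry's own level yields a reaction energy of 11.0 kcal/mol in electronic energy between the separate, relaxed molecules of the two sides at B3LYP-D3(BJ)/def2-SVP in the gas phase. The next level returns a reaction energy of 15.9 kcal/mol in electronic energy between the separate, relaxed molecules of the two sides at B3LYP/6-31G(d)//B3LYP-D3(BJ)/def2-SVP in the gas phase. Then comes a reaction energy of 3.3 kcal/mol in electronic energy between the separate, relaxed molecules of the two sides at M06-2X/6-31G(d)//B3LYP-D3(BJ)/def2-SVP in the gas phase. The remaining single point has a reaction energy of 5.8 kcal/mol in electronic energy between the separate, relaxed molecules of the two sides at ωB97M-V/def2-TZVP//B3LYP-D3(BJ)/def2-SVP in the gas phase.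

There remain the shifts of the barrier against the geometry's own level, for this one saddle point only. In electronic energy in the gas phase, the change from B3LYP-D3(BJ)/def2-SVP to B3LYP/6-31G(d)//B3LYP-D3(BJ)/def2-SVP raises the barrier, counted from the separated molecules, by 6.1 kcal/mol. In electronic energy in the gas phase, the change from B3LYP-D3(BJ)/def2-SVP to M06-2X/6-31G(d)//B3LYP-D3(BJ)/def2-SVP lowers the barrier, counted from the separated molecules, by 1.8 kcal/mol. In electronic energy in the gas phase, the change from B3LYP-D3(BJ)/def2-SVP to ωB97M-V/def2-TZVP//B3LYP-D3(BJ)/def2-SVP raises the barrier, counted from the separated molecules, by 1.3 kcal/mol.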